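The bonds to be made and broken can all be read from the drawing: `CC(=O)[N-:6][N+:9](C)=[CH2:8].COC[CH:4]=[CH2:3]>>COC[C@H:4]1[N:6](C(C)=O)[N:9](C)[CH2:8][CH2:3]1`. The step drawn here, read from left to right, is a 1,3-dipolar cycloaddition of an azomethine imine to an alkene. Two bonds form, C8-C3 and N6-C4. C8-N9 drops to a single bond, and C3-C4 drops to a single bond; neither of these two breaks.

The azomethine imine, `[CH2:8]=[N+:9](C)[N-:6]C(C)=O`, has a chain of three heavy atoms: C8, N9 and N6. C8 is a methylene end, carrying two hydrogens, and a double bond joins it to N9. N9 carries the formal plus charge and a methyl group. N6 is joined to N9 by a single bond, carries the formal minus charge and bears an acetyl group, attached through its carbonyl carbon. The molecule as a whole is neutral.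

The alkene, `[CH2:3]=[CH:4]COC`, is allyl methyl ether. Its double bond lies between C3 and C4. C3 is the terminal methylene, with two hydrogens. C4 has one hydrogen and the methoxymethyl group: a methylene carbon, then the ether oxygen, then a methyl group.

The drawing pairs the ends in one way. The methylene end of the azomethine imine meets the unsubstituted end of the alkene at C8-C3, and the acylated nitrogen meets the substituted end at N6-C4.

The product, `COC[C@@H:4]1[CH2:3][CH2:8][N:9](C)[N:6]1C(C)=O`, has a new saturated five-membered ring holding two adjacent nitrogens, and both formal charges are gone. C4 is now a stereocentre, and the product is drawn with one configuration there.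

The geometries come from B3LYP-D3(BJ)/def2-SVP; the barriers, electronic energies in the gas phase, count from the separated molecules. This step's numbers are for its exo transition state, which lies above the endo one. At B3LYP/def2-SVP this step's barrier is 14.7 kcal/mol, at B3LYP-D3(BJ)/def2-SVP 5.4 kcal/mol: a move by -9.3 kcal/mol. Over 95 steps of the class, computed alike, that change has a median of -9.6 kcal/mol; its middle eight tenths run from -10.3 kcal/mol to -8.2 kcal/mol: this step lies inside that span. A next step of this class computed alike: its barrier at B3LYP/def2-SVP plus the class's median, give or take 1.4 kcal/mol, is what to expect at B3LYP-D3(BJ)/def2-SVP: it held in eight of ten or more of these steps. On this step itself 14.7 kcal/mol with the median added gives 5.1 kcal/mol, 0.3 kcal/mol from the 5.4 kcal/mol at B3LYP-D3(BJ)/def2-SVP: within that allowance; taken as it is, the barrier at B3LYP/def2-SVP misses that at B3LYP-D3(BJ)/def2-SVP by 9.3 kcal/mol; this step is one of the 95 steps counted.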